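The first thought on seeing `C/[N:2]=[CH:9]/C.[H]/N=[CH:4]\[O:7]N>>[H]/N=[CH:4]\[CH:9](C)[N:2](C)[O:7]N` is of an exchange inside a ring of four atoms. Partner A is `[H]/N=[CH:4]\[O:7]N`, which bears C4 and O7, and partner B is `C/[CH:9]=[N:2]/C`, which bears N2 and C9. Reading the drawing atom by atom, C9-C4 forms, N2-O7 forms and C4-O7 breaks, while C9-N2 drops to a single bond. Two bonds form, one breaks, and the rest of each molecule comes along for the ride. A methyl group sits on N2 and another on C9. The doubly bonded nitrogen on C4 and the terminal nitrogen on O7 stay where they are.

The forecaster judged this kind of four-centre exchange to be electronically awkward. It reasoned that the new bonds would form on the same side as the broken one, with no six-electron circuit to relieve them. The groups on the two molecules would do little to help. The methyl on N2 should make that nitrogen a little keener to reach O7. The oxygen on C4 should be a reasonable leaving group, because the carbon left behind would be steadied by the lone pair of the neighbouring nitrogen. The forecaster expected the real trouble at the new carbon-carbon bond. It reasoned that C9 and C4 would both be electrophilic, so neither would naturally seek the other. The forecaster concluded that this mismatch would be the main source of the barrier.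

For the shape of the saddle point, the forecaster assumed that the bonds lost and the bonds made would be of similar strength. It reasoned that one sigma bond and one pi bond would be traded for two sigma bonds. The transition state should therefore sit near the middle of the path. C4-O7 was expected to be stretched past its normal length and not yet severed. The forecaster reasoned that N2-O7 would be slightly shorter than that, on the mistaken premise that nitrogen-oxygen bonds should be shorter by nature; a single bond of this kind is normally longer than one from oxygen to an imine carbon.

Now to the structure itself. The calculation locates a saddle point with a single imaginary frequency of 572i cm-1, and the path runs in one stage.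

Start with the bond being cut. It begins as C4-O7 at 1.36 Å at the reactant end of the path, and the optimised saddle point has C4-O7 at 1.74 Å at the transition state. The forecast of 2.05 Å for C4-O7 came out 0.31 Å too long.

Then the nitrogen side of the ring. The finished product has N2-O7 at 1.45 Å at the product end of the path, and the saddle point has N2-O7 at 2.05 Å at the transition state. The forecast of 1.95 Å for N2-O7 came out 0.10 Å too short, which counts as a hit.

The carbon side comes next, with C9-C4 at 1.72 Å and, in the finished product, C9-C4 at 1.52 Å at the product end of the path.

Lengths give only part of the story, and a chemist also wants to know how much of each bond is really there. By bond order is meant the Wiberg bond order in the IAO basis, by charge the IAO charge, at B3LYP-D3(BJ)/def2-SVP. The saddle point carries a C9-C4 bond order of 0.68 at the transition state, an N2-O7 bond order of 0.35 and a C4-O7 bond order of 0.50. The old double bond stands at a C9-N2 bond order of 1.25. C9-C4 has made 69% of its change in bond order, while N2-O7 has made 38% of its change in bond order. C4-O7 has made 53% of its change in bond order, and on average the three forming and breaking bonds stand at 53% of their change in bond order. The step has a synchronicity of 0.85 at the transition state. The blind forecast that the transition state would be central holds: the transition state is central. C9-C4 is further along than N2-O7 at the transition state, and along the path C9-C4 changes before N2-O7.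

Next, the frontier orbitals of the two molecules. Partner A has the HOMO of partner A at -7.5 eV at B3LYP-D3(BJ)/def2-SVP and the LUMO of partner A at 0.7 eV at B3LYP-D3(BJ)/def2-SVP. Partner B has the HOMO of partner B at -6.7 eV at B3LYP-D3(BJ)/def2-SVP and the LUMO of partner B at 0.1 eV at B3LYP-D3(BJ)/def2-SVP. Across the pair, the gap from the HOMO of partner A to the LUMO of partner B at B3LYP-D3(BJ)/def2-SVP, 7.6 eV, and the gap from the HOMO of partner B to the LUMO of partner A at B3LYP-D3(BJ)/def2-SVP, 7.4 eV, are about the same.

That leaves the energies. The level is ωB97M-V/def2-TZVP//B3LYP-D3(BJ)/def2-SVP in the gas phase and the energies are given in electronic energy, unless something else is named; a barrier is counted from the complex of the two partners. Getting each molecule into its saddle-point shape has a price. The electronic distortion energy of partner B at B3LYP-D3(BJ)/def2-SVP in the gas phase, 26.1 kcal/mol, is smaller than that of partner A, 66.1 kcal/mol. The 66.1 kcal/mol of electronic energy to distort partner A, the 26.1 kcal/mol of electronic energy to distort partner B and the electronic interaction energy of -19.1 kcal/mol between them add up to the barrier of 73.1 kcal/mol in electronic energy above the separated molecules at B3LYP-D3(BJ)/def2-SVP in the gas phase. The same saddle point also carries an 82.4 kcal/mol barrier in electronic energy above the complex of the two partners at B3LYP-D3(BJ)/def2-SVP in the gas phase. One caution: in a basis of this size each partner borrows the other's basis functions once the two are close, which lowers the complex and the transition state by a few kcal/mol against the separated molecules (basis-set superposition).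

The two ends of the path are separated by a reaction energy of 28.1 kcal/mol in electronic energy between the minima at the two ends of the path at ωB97M-V/def2-TZVP//B3LYP-D3(BJ)/def2-SVP in the gas phase. At this level the step runs further uphill than the forecaster's assumption of similar bond strengths implied.

Now the climb itself. The calculation gives a 92.1 kcal/mol barrier in electronic energy above the complex of the two partners at ωB97M-V/def2-TZVP//B3LYP-D3(BJ)/def2-SVP in the gas phase. The blind forecast of 46.0 kcal/mol for the barrier in electronic energy above the complex of the two partners at ωB97M-V/def2-TZVP//B3LYP-D3(BJ)/def2-SVP in the gas phase came out 46.1 kcal/mol too low.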